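Which bonds are made and broken in `COCC(=O)[N:6]=[S@@:1](C)[CH2:9][C:3](C)=[CH2:8]>>COCC(=O)[N:6]([CH2:8][C:3](C)=[CH2:9])[S:1]C`, and what stands at the reacting atoms? C8-N6 has to be made and C9-S1 has to be broken. As drawn, from left to right, this step is a [2,3] rearrangement of an allyl sulfilimine to an N-allyl sulfenamide. The reactant is a sulfilimine: S1 is bonded to a methyl group and to C9, and a double bond joins it to N6. It is drawn with a defined configuration at S1. N6 carries a methoxyacetyl group, an acyl group whose carbonyl carbon is attached directly to the nitrogen. C9 is a methylene carbon bonded to C3, and C3 bears a methyl group and a double bond to the methylene end C8. The product is a sulfenamide: N6 has three single bonds, to the carbonyl carbon of the acyl group, to S1 and to C8. S1 is now bonded to N6 and the methyl group alone, and it is no stereocentre as drawn. C8 is a methylene carbon between N6 and C3. C3-C9 rises to a double bond and C8-C3 drops to a single bond, which makes C9 the methylene end of the product's alkene. Electronic energies in the gas phase are used throughout; both levels are run on one set of geometries, from B3LYP-D3(BJ)/def2-SVP; a reaction energy is the difference between the reactant and the product, each at its lowest located minimum. For this step the calculation gives a reaction energy of -23.0 kcal/mol at M06-2X/def2-TZVP and of -21.4 kcal/mol at ωB97M-V/def2-TZVP, a shift of +1.6 kcal/mol. Within the class, over 70 counted steps, the shift has a median of +1.2 kcal/mol, eight of ten from +0.4 kcal/mol to +1.8 kcal/mol; this step is among those counted and lies inside that span. On a further step of the class, the class's rule gives that step's reaction energy at ωB97M-V/def2-TZVP as the one at M06-2X/def2-TZVP plus 1.2 kcal/mol, usually to within 0.8 kcal/mol (how far that span reaches from its median); the margin tells how well the one level can stand in for the other in this class, not how accurate either is; the margin, 0.8 kcal/mol, is more than half of the median's 1.2 kcal/mol: the rule tells which way the reaction energy shifts rather than by how much. On this step: -23.0 kcal/mol plus 1.2 kcal/mol gives -21.8 kcal/mol, where ωB97M-V/def2-TZVP gives -21.4 kcal/mol, a gap of 0.4 kcal/mol, inside the margin; if the 1.2 kcal/mol is left out, the gap comes to 1.6 kcal/mol.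

How often such an estimate holds was counted on some computed cases of the class; for further cases it may hold less often.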